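Let us start with what is drawn on the board: `FC(F)(F)O/[CH:3]=[CH:6]/COC/[CH:5]=[CH:4]/[CH:1]=[CH2:8]`. C8, C1, C4 and C5 make up a butadiene unit with a free methylene end at C8. C3 and C6 share a double bond, and C3 bears the trifluoromethoxy group. Between C5 and C6 runs a chain of a methylene, an oxygen and another methylene. In the product `FC(F)(F)O[C@H:3]1[CH2:8][CH:1]=[CH:4][C@@H:5]2COC[C@@H:6]21` C8-C3 forms and C5-C6 forms, so a cyclohexene is fused to a five-membered ring that contains the oxygen. C1-C4 rises to a double bond, while C1-C8, C4-C5 and C3-C6 drop to single bonds. The transition state has the cis shape.

How high is the climb? The forecaster reasoned that the fluorines weaken the oxygen on C3 as a donor, and that the diene has only an alkyl substituent. It reasoned that neither partner is activated, so the barrier should be that of an ordinary cycloaddition. The tether was expected to help by keeping the two pi systems close, and its length was thought to be the most favourable one. For the reaction energy the forecaster argued that two pi bonds are exchanged for two sigma bonds. It expected the fused bicycle and the lost conjugation of the diene to take something back.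

Now we need a convention: what follows is electronic energy at ωB97M-V/def2-TZVP on geometries from B3LYP-D3(BJ)/def2-SVP in the gas phase wherever nothing else is named, with each barrier counted from the reactant at its lowest located minimum. For this saddle point the calculation gives a barrier in electronic energy above the reactant at its lowest located minimum at ωB97M-V/def2-TZVP//B3LYP-D3(BJ)/def2-SVP in the gas phase that comes to 29.3 kcal/mol. On the height of the climb, the blind forecast of 26.0 kcal/mol for the barrier in electronic energy above the reactant at its lowest located minimum at ωB97M-V/def2-TZVP//B3LYP-D3(BJ)/def2-SVP in the gas phase came out 3.3 kcal/mol too low. Across the whole step we find a reaction energy of -43.1 kcal/mol in electronic energy between the separate, relaxed molecules of the two sides at ωB97M-V/def2-TZVP//B3LYP-D3(BJ)/def2-SVP in the gas phase. The blind forecast of -38.0 kcal/mol for the reaction energy in electronic energy between the separate, relaxed molecules of the two sides at ωB97M-V/def2-TZVP//B3LYP-D3(BJ)/def2-SVP in the gas phase came out 5.1 kcal/mol too high.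

We keep the geometries and change only the level: with the saddle point and the minima on both sides kept as optimised at B3LYP-D3(BJ)/def2-SVP, the barrier in electronic energy above the reactant at its lowest located minimum in the gas phase comes to 25.5 kcal/mol at B3LYP-D3(BJ)/def2-SVP, 30.3 kcal/mol at B3LYP/6-31G(d), 26.4 kcal/mol at M06-2X/6-31G(d), 29.0 kcal/mol at ωB97X-D/def2-SVP and 29.3 kcal/mol at ωB97M-V/def2-TZVP. Let us go through the shifts one at a time. In electronic energy in the gas phase, the change from B3LYP-D3(BJ)/def2-SVP to B3LYP/6-31G(d)//B3LYP-D3(BJ)/def2-SVP raises the barrier, counted from the reactant at its lowest located minimum, by 4.8 kcal/mol. In electronic energy in the gas phase, the change from B3LYP-D3(BJ)/def2-SVP to M06-2X/6-31G(d)//B3LYP-D3(BJ)/def2-SVP moves the barrier, counted from the reactant at its lowest located minimum, by 1.0 kcal/mol, which counts as about the same. In electronic energy in the gas phase, the change from B3LYP-D3(BJ)/def2-SVP to ωB97X-D/def2-SVP//B3LYP-D3(BJ)/def2-SVP raises the barrier, counted from the reactant at its lowest located minimum, by 3.5 kcal/mol.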